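`C/[N:4]=[C:7](\C)[O:1][c:5]1cccc(-c2ccco2)c1`

A: The imine nitrogen N4 carries a methyl group, C7 carries a methyl group of its own, and O1 joins C7 to C5 of a benzene ring. That ring has a furyl group meta to C5. Here is the step as drawn: `C/[N:4]=[C:7](\C)[O:1][c:5]1cccc(-c2ccco2)c1>>C[N:4]([C:7](C)=[O:1])[c:5]1cccc(-c2ccco2)c1`.

B: What has to change?

A: C5-N4 forms and C5-O1 breaks. O1-C7 rises to a double bond, and C7-N4 drops to a single bond.

A: As drawn, from left to right, this step is a Chapman rearrangement.

B: What would one have expected from the structures alone, with no calculation at hand?

A: The forecaster reasoned that the meta furyl group would neither help nor seriously hurt. It reasoned that a ring without a strong acceptor would stabilise the transition state poorly, so the barrier should stay high.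

B: And the sequence at C5?

A: The forecaster pictured the lone pair of N4 attacking C5 in the manner of an addition. It expected C5-N4 to be substantially formed before C5-O1 had lengthened much. The oxygen should depart only as C5 rehybridizes.

B: Where should the saddle sit, then?

A: It should sit midway in geometry. The path should run in two stages, with one saddle between an addition-like part and an elimination-like part.

B: Let us follow the path. On what footing?

A: Unless something else is named, an energy here is an electronic energy at B3LYP-D3(BJ)/def2-SVP in the gas phase, and a barrier is counted from the minimum at the reactant end of the path. Charges are IAO charges and bond orders are Wiberg bond orders in the IAO basis.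

B: Look at N4 and O1 around C5. Where do they stand near the start of the stretch?

A: In the calculation, 1% into the stretch of the path in which the bonds change, the electronic energy at B3LYP-D3(BJ)/def2-SVP in the gas phase stands at 18.4 kcal/mol above the minimum at the reactant end of the path; C5-N4 is 2.23 Å long (bond order 0.06), C5-O1 is 1.43 Å long (0.93).

B: How high is the climb?

A: The path has a barrier in electronic energy above the minimum at the reactant end of the path at B3LYP-D3(BJ)/def2-SVP in the gas phase that comes to 40.4 kcal/mol. Beside it stands a barrier in electronic energy above the minimum at the reactant end of the path at ωB97M-V/def2-TZVP//B3LYP-D3(BJ)/def2-SVP in the gas phase that comes to 40.8 kcal/mol. As to the height, the blind forecast of 42.0 kcal/mol for the barrier in electronic energy above the minimum at the reactant end of the path at B3LYP-D3(BJ)/def2-SVP in the gas phase was 1.6 kcal/mol too high, which counts as a hit.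

B: Where does the transition state lie?

A: The transition state comes at 42% of the stretch of the path in which the bonds change. The blind forecast that the transition state would be central holds: judged by how far the bond changes have come, the transition state is central.

B: Do C5-N4 and C5-O1 change together or one after the other?

A: C5-N4 reaches half of its change at 43% of the stretch of the path in which the bonds change; C5-O1 reaches half of its change at 47% of that stretch. The blind forecast that C5-N4 would change before C5-O1 along the path stays open: the calculation does not settle it.

B: And the shape of the path as a whole?

A: The forecast that the path would run in two stages does not hold: the path has a single stage.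

B: What do C5-N4 and C5-O1 look like at the close of the stretch?

A: Here, 97% into the stretch of the path in which the bonds change, the electronic energy at B3LYP-D3(BJ)/def2-SVP in the gas phase stands at 1.5 kcal/mol below the minimum at the reactant end of the path; C5-N4 is 1.47 Å long (bond order 0.95), C5-O1 is 2.29 Å long (0.03). At 97% of that stretch the path is not yet at its end: the energy there lies 17.6 kcal/mol above the minimum at the product end of the path. The calculation gives a -19.1 kcal/mol reaction energy in electronic energy between the minima at the two ends of the path at B3LYP-D3(BJ)/def2-SVP in the gas phase.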